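Let us write the step on the board: `Cl[C:13]1=[CH:5][CH2:12][CH2:9][CH:11]=[CH:10]1.CN1C(=O)[CH:8]=[CH:4]C1=O>>Cl[c:13]1[cH:5][cH:12][cH:9][cH:11][cH:10]1.CN1C(=O)[CH2:8][CH2:4]C1=O`. Two bonds have to break, H12-C12 and C9-H9, and two have to form, H12-C8 and H9-C4.

The step drawn here, read from left to right, is a transfer of two hydrogens from a dihydroarene to an alkene, drawn as one step.

On the left we have `Cl[C:13]1=[CH:5][CH2:12][CH2:9][CH:11]=[CH:10]1`, a six-membered ring with chlorine on C13. C12 and C9 are its two neighbouring saturated ring carbons; H12 is bonded to C12 and H9 to C9. The second molecule is `CN1C(=O)[CH:8]=[CH:4]C1=O`, a five-membered ring with two carbonyl groups and a methyl group on nitrogen. Its C8-C4 double bond is the one that takes up the hydrogens: H12 goes to C8, H9 goes to C4. On the right, the six-membered ring of `Clc1ccccc1` carries neither named hydrogen, and in `CN1C(=O)[CH2:8][CH2:4]C1=O` C8-C4 drops to a single bond. What is open is how the path carries all this out, and we take it from the reactant end.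

Before we put up any number, we agree on two conventions. Unless something else is named, an energy here is an electronic energy at B3LYP-D3(BJ)/def2-SVP in the gas phase, and a barrier is counted from the complex of the two partners. Bond orders are Wiberg bond orders in the IAO basis.

Our eyes go to H12 and H9, each between the carbon that holds it and the carbon that receives it. In the calculation, at 2% of the stretch of the path in which the bonds change the electronic energy at B3LYP-D3(BJ)/def2-SVP in the gas phase is 8.0 kcal/mol above the complex of the two partners, with H12-C8 at 1.97 Å (bond order 0.05), H9-C4 at 1.97 Å (0.05), H12-C12 at 1.11 Å (0.88), C9-H9 at 1.11 Å (0.88).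

Where does the transition state lie? The transition state lies at 50% of the stretch of the path in which the bonds change. Judged by how far the bond changes have come, the transition state is early.

How high does the path stand at that point? The calculation finds a barrier in electronic energy above the complex of the two partners at B3LYP-D3(BJ)/def2-SVP in the gas phase that comes to 22.5 kcal/mol. Beside it we write a barrier in electronic energy above the complex of the two partners at ωB97M-V/def2-TZVP//B3LYP-D3(BJ)/def2-SVP in the gas phase that comes to 32.3 kcal/mol.

How do the two new bonds compare at the transition state? At the transition state, H12-C8 and H9-C4 are about equally far along. And the two bonds that break? At the transition state, H12-C12 and C9-H9 are about equally far along.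

Do the two new bonds change together along the path, or one after the other? Along the path H12-C8 and H9-C4 change together. And the two bonds that break, H12-C12 and C9-H9? Along the path H12-C12 and C9-H9 change together. The path runs in one stage.

Now we look again at C8 and C4, the carbons that receive H12 and H9. At 93% of the stretch of the path in which the bonds change the electronic energy at B3LYP-D3(BJ)/def2-SVP in the gas phase is 22.8 kcal/mol below the complex of the two partners, with H12-C8 at 1.09 Å (bond order 0.87), H9-C4 at 1.09 Å (0.86), H12-C12 at 1.85 Å (0.05), C9-H9 at 1.85 Å (0.05).

The point at 93% of that stretch is not the path's end: its energy stands 21.0 kcal/mol above the minimum at the product end of the path. For the whole step the calculation gives a -43.8 kcal/mol reaction energy in electronic energy between the minima at the two ends of the path at B3LYP-D3(BJ)/def2-SVP in the gas phase.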